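What path does `CC[C@@H]1[C@@H](C=O)[C@H:7]2[N:9]=[N:5][C@:8]1(C)[N:2]=[N:4]2` follow when it loses dinitrogen and becomes the six-membered ring `CC[C@H]1C(C)=NN=C[C@@H]1C=O`?

Two bonds have to break, C8-N2 and N4-C7, and no bond between atoms hitherto apart has to form. The other changes lie among atoms that are already bonded. N2-N4 rises to a triple bond, C8-N5 and C7-N9 each rise to a double bond, and N9-N5 drops to a single bond.

In the reactant, C7 and C8 are the two bridgeheads of a bicycle. Three bridges link them: N9 with N5, N2 with N4, and a two-carbon bridge that carries the ethyl group and the formyl group. C8 bears a methyl group and C7 a hydrogen. At the product end, `N#N` has left, and `CC[C@H]1[C:8](C)=[N:5][N:9]=[CH:7][C@@H]1C=O` holds C7 and C8 in one ring with N9, N5 and the two carbons that carry the ethyl and formyl groups.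

Two questions are open. Where on the path does the transition state lie? And do C8-N2 and N4-C7 change together or one after the other?

Throughout this answer, barriers are counted from the minimum at the reactant end of the path; unless something else is named they are given in electronic energy, in the gas phase, at B3LYP-D3(BJ)/def2-SVP. Likewise, by bond order is meant the Wiberg bond order in the IAO basis.

The bonds to look at are the two that link the bridgeheads to the departing nitrogen atoms. 2% into the stretch of the path in which the bonds change, the electronic energy at B3LYP-D3(BJ)/def2-SVP in the gas phase stands at 2.0 kcal/mol above the minimum at the reactant end of the path; C8-N2 is 1.55 Å long (bond order 0.89), N4-C7 is 1.53 Å long (0.91).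

Next comes the saddle point of the climb. In the calculation, the transition state comes at 30% of the stretch of the path in which the bonds change, and judged by how far the bond changes have come, the transition state is central. Turning to the two breaking bonds at this saddle point, C8-N2 and N4-C7 are about equally far along at the transition state. The climb to it comes out as a barrier of 9.7 kcal/mol in electronic energy above the minimum at the reactant end of the path at B3LYP-D3(BJ)/def2-SVP in the gas phase. The same climb comes out as a barrier of 12.6 kcal/mol in electronic energy above the minimum at the reactant end of the path at ωB97M-V/def2-TZVP//B3LYP-D3(BJ)/def2-SVP in the gas phase.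

Beyond the saddle point, the eye returns to the same two bonds, on the stretch where the two nitrogen atoms N2 and N4 part from the ring. 77% into the stretch of the path in which the bonds change, the electronic energy at B3LYP-D3(BJ)/def2-SVP in the gas phase stands at 11.1 kcal/mol below the minimum at the reactant end of the path; C8-N2 is 2.27 Å long (bond order 0.10), N4-C7 is 2.27 Å long (0.11).

That leaves the sequence of the two breaks. C8-N2 reaches half of its change at 34% of the stretch of the path in which the bonds change, and N4-C7 reaches half of its change at 36% of that stretch. Along the path the bonds change in one stage, and along the path C8-N2 and N4-C7 change together.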